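In the reaction `N#Cc1cccc([C:3]#[C:7][CH2:9][O:4][CH:8]=[CH2:2])c1>>N#Cc1cccc([C:3]([CH2:2][CH:8]=[O:4])=[C:7]=[CH2:9])c1`, C2-C3 forms and O4-C9 breaks. The step drawn here, read from left to right, is a propargyl Claisen-type [3,3]-sigmatropic rearrangement to an allene.

The reactant is a propargyl vinyl ether. The oxygen O4 is bonded to two carbons. One is C8, the methine carbon of the vinyl group, whose other carbon is the terminal methylene C2. The other is C9, a methylene carbon joined to the alkyne carbon C7. The triple bond C7-C3 ends at C3, which bears a benzene ring. That ring carries a cyano group meta to C3, and neither the ring nor the cyano group has a bond among those that change. In the reactant, the chain of atoms C8, O4, C9 and C7 separates the two carbons that are to be joined: C2, with its two hydrogens, and C3, with no hydrogen. At the saddle point, the reacting atoms C2, C3, C7, C9, O4 and C8 form a ring of six atoms.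

Four further bonds change order as drawn. C8-O4 rises to a double bond, and C2-C8 drops to a single bond. C9-C7 rises to a double bond, and C7-C3 drops from a triple to a double bond. New in the product are an aldehyde group, with C8 bearing one hydrogen and O4, and an allene running from C3 through C7 to the terminal methylene C9. C3 now bears the benzene ring and C2, the methylene carbon that links the allene to the aldehyde carbon.

Counted from the reactant at its lowest located minimum; in this class one molecule passes through the saddle point; all at B3LYP-D3(BJ)/def2-SVP in the gas phase, the geometries and harmonic frequencies too. Zero-point energy is what a molecule's vibrations keep at absolute zero; a barrier takes in its change from starting point to saddle point. A correction of -1.9 kcal/mol leads from 29.5 kcal/mol in electronic energy to 27.6 kcal/mol with zero-point energy. Four in five of 177 counted reactions of the class show a correction from -2.0 kcal/mol to -1.1 kcal/mol, median -1.8 kcal/mol. For a further reaction of the class: its electronic barrier less 1.8 kcal/mol, margin 0.7 kcal/mol: enough in at least four of five counted reactions. Here: 27.7 kcal/mol with the median correction, 27.6 kcal/mol by the calculation: 0.1 kcal/mol apart, inside the margin.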